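In `C1CC1[S-:2].COc1cccc([S:8][S:7]C)c1>>COc1cccc([S:8][S:2]C2CC2)c1.C[S-:7]`, S2-S8 forms and S8-S7 breaks. As drawn, from left to right, this step is a thiol-disulfide exchange, in which a thiolate attacks one sulfur of a disulfide and the other sulfur leaves as a thiolate. This calculation treats one thiolate anion and one disulfide in a continuum model of the solvent, with no explicit solvent molecule and with no thiol or added base. Partner A is `[S-:2]C1CC1`, which bears S2, and partner B is `COc1cccc([S:8][S:7]C)c1`, which bears S7 and S8.

I read the drawing. S2 bears the formal negative charge and sits on a carbon ring. That ring has three members. S8 sits on a benzene ring, and a methoxy group stands on the same ring. S7 carries a methyl group. S8 keeps its ring and swaps S7 for S2. Three questions are open. Which partner gives the electrons? What are the two lengths at the saddle point? How high is the climb?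

I take the electrons now. Two orbital pairings are open. The gap from the HOMO of partner A to the LUMO of partner B at B3LYP-D3(BJ)/ma-def2-SVP (with p functions on hydrogen), 3.2 eV, is smaller than the gap from the HOMO of partner B to the LUMO of partner A at B3LYP-D3(BJ)/ma-def2-SVP (with p functions on hydrogen), 7.1 eV. By bond order is meant the Wiberg bond order in the IAO basis, by charge the IAO charge, at B3LYP-D3(BJ)/ma-def2-SVP (with p functions on hydrogen). Where does the charge go? Partner A has given up 0.58 e of charge at the transition state, and partner B has taken up 0.58 e of charge at the transition state.

I pin down the geometry next. The optimised structure has S2-S8 at 2.47 Å and S8-S7 at 2.55 Å at the transition state. It is a saddle point, with a single imaginary frequency of 96i cm-1. I want the ends of the path for scale. The calculation has an S8-S7 distance of 2.11 Å at the reactant end of the path and an S2-S8 distance of 2.12 Å at the product end of the path.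

How far has each bond come? I count them in turn. S2-S8 stands at 53% of its change in bond order at the transition state. S8-S7 stands at 56% of its change in bond order. I place the structure on the path: the saddle point is central.

I track the charge on the two outer sulfurs. I begin with S2 with a charge of -0.86 e at the reactant end of the path and S7 with a charge of -0.01 e. Next comes S2 with a charge of -0.36 e at the transition state and S7 with a charge of -0.45 e.

Now the energies. Here the level is ωB97M-V/def2-TZVP//B3LYP-D3(BJ)/ma-def2-SVP (with p functions on hydrogen) in a conductor-like polarizable continuum model of water, energies are told in electronic energy and a barrier is measured from the separated molecules, save where something else is named; the geometries were optimised in that medium too. How high is the climb? The calculation finds a 7.2 kcal/mol barrier in electronic energy above the separated molecules at ωB97M-V/def2-TZVP//B3LYP-D3(BJ)/ma-def2-SVP (with p functions on hydrogen) in a conductor-like polarizable continuum model of water. What does it cost to bend each partner into shape? The electronic distortion energy of partner B at B3LYP-D3(BJ)/ma-def2-SVP (with p functions on hydrogen) in a conductor-like polarizable continuum model of water, 17.0 kcal/mol, is larger than that of partner A, 0.4 kcal/mol. And what do the two bent partners gain from each other? The computed answer is an electronic interaction energy of -19.6 kcal/mol between the two distorted partners at the transition state at B3LYP-D3(BJ)/ma-def2-SVP (with p functions on hydrogen) in a conductor-like polarizable continuum model of water. Where does the step end? It closes with a 1.5 kcal/mol reaction energy in electronic energy between the separate, relaxed molecules of the two sides at ωB97M-V/def2-TZVP//B3LYP-D3(BJ)/ma-def2-SVP (with p functions on hydrogen) in a conductor-like polarizable continuum model of water.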